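`FC(F)(F)/[CH:1]=[CH:7]/[CH+][CH:4]=[CH2:8]>>FC(F)(F)[C@H:1]1[CH2:8][CH+:4]C=[CH:7]1`

`FC(F)(F)c1cc[c:5](/[CH:1]=[CH:7]/[CH+][CH:4]=[CH2:8])cc1>>FC(F)(F)c1cc[c:5]([C@H:1]2[CH2:8][CH+:4]C=[CH:7]2)cc1`

As drawn, from left to right, either reaction is a 4 pi electrocyclic ring closure of a pentadienyl cation.

What stays the same in both: the trifluoromethyl member and the 4-(trifluoromethyl)phenyl member share one five-carbon chain, running C1, C7, an unlabelled central carbon, C4, C8. As drawn, the central carbon carries the formal positive charge, with a double bond on each side of it: C7-C1 on one side, C8-C4 on the other. C8 is the methylene end of the chain. C1 is the opposite end, and it carries the group that differs.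

In both reactions the two chain ends join: C8-C1 forms. Nothing breaks in the drawing. C7-C1 drops to a single bond, and C8-C4 drops to a single bond. The products have the formal charge drawn on C4, and a double bond joins C7 to the old central carbon. Each product is a five-membered carbon ring with a formal positive charge. Going round that ring, the atoms are C1, C8, C4, the old central carbon and C7.

The one change between the members is the group on C1. In the trifluoromethyl member, that group is trifluoromethyl, its carbon bonded straight to C1. In the 4-(trifluoromethyl)phenyl member, it is a benzene ring bonded to C1 through C5, with the trifluoromethyl group on the ring carbon opposite C5. Either way, the changed group sits directly on an atom of the new bond. In the products, C1 is a saturated ring carbon holding that group and one hydrogen.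

Both kinds of energy rest on the geometries computed at B3LYP-D3(BJ)/def2-SVP, and the harmonic frequencies are computed there too; for either member a barrier is the height above the reactant at its lowest located minimum; all barriers here come from one level, B3LYP-D3(BJ)/def2-SVP, in the gas phase; a gap is called only where it is larger than 1.0 kcal/mol; zero-point-corrected means that the zero-point energy of the harmonic vibrations is added to the electronic energy.

In electronic energy the barrier is 12.4 kcal/mol for the trifluoromethyl member and 19.9 kcal/mol for the 4-(trifluoromethyl)phenyl member; between the two lies a gap of 7.5 kcal/mol, the trifluoromethyl member being the lower.

In the zero-point-corrected energy one finds a barrier of 11.8 kcal/mol for the trifluoromethyl member and of 19.2 kcal/mol for the 4-(trifluoromethyl)phenyl member; the trifluoromethyl member's is the lower by 7.4 kcal/mol.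

Between electronic energy and the zero-point-corrected energy the two barriers move by -0.6 kcal/mol (the trifluoromethyl member) and -0.7 kcal/mol (the 4-(trifluoromethyl)phenyl member); the gap between the two, counted as the 4-(trifluoromethyl)phenyl member's barrier less the trifluoromethyl member's, changes from +7.5 kcal/mol to +7.4 kcal/mol, by 0.1 kcal/mol.

For the 44 pairs counted in this class, which 31 reactions make up, barriers move by 0.6 kcal/mol in the median, gaps by 0.1 kcal/mol, each taken without its sign; in eight of ten pairs the gap moves by 0.3 kcal/mol at most; the order that is called in electronic energy, in 39 pairs, stands in the zero-point-corrected energy in 39, is turned round in none and is too close to call in none; this pair is one of those counted.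

Where a further pair of the class comes in, the estimate of the gap in the zero-point-corrected energy is the gap in electronic energy, to within 0.3 kcal/mol in eight cases of ten; a single barrier is another matter: its median move, 0.6 kcal/mol, is at least twice the gap's, 0.1 kcal/mol; how true the harmonic treatment is lies outside these numbers.

With 0.1 kcal/mol, the move of this pair's gap lies within the 0.3 kcal/mol that eight of ten keep; the order of the two holds, with the trifluoromethyl member the lower in electronic energy as in the zero-point-corrected energy.

How often such an estimate holds was counted on some computed cases of the class; for further cases it may hold less often.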